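Study notes, one step to keep: `[CH2:8]=[CH2:3].CC(C)[C:6](C)([C:2]#N)[OH:5]>>N#[C:2][CH2:3][CH3:8].CC(C)[C:6](C)=[O:5]`. What is called its class here: steps of two public data sets, computed anew, whose bonds form, break and change in order between the same elements and in the same pattern as this one's. The bonds to make are C8-H5 and C3-C2; the bonds to break are O5-H5 and C6-C2. Two other bonds change order: C3-C8 drops to a single bond and C6-O5 rises to a double bond. One partner is ethene, `[CH2:8]=[CH2:3]`. C3 and C8 are its two methylene ends, joined by the double bond, and each bears two hydrogens and nothing else, so neither carbon has a substituent. The other partner is a cyanohydrin, `CC(C)[C:6](C)([OH:5])[C:2]#N`, the one derived from methyl isopropyl ketone. C6 is the carbon that bears four groups: a methyl group, an isopropyl group, the cyano group through C2, and the hydroxyl group through O5. C6 bears no hydrogen. O5 bears H5, the one hydrogen among the reacting atoms that changes its partner. C2 is the cyano carbon, triple-bonded to a nitrogen that carries no label, and that triple bond stands as drawn on both sides. So H5 passes from O5 to C8, and the cyano group passes from C6 to C3: each end of ethene takes one of the two groups that the cyanohydrin gives up. At the saddle point the reacting atoms C8, H5, O5, C6, C2 and C3 form a ring of six atoms. New in propionitrile, `[CH3:8][CH2:3][C:2]#N`, is the bond from C3 to the cyano carbon C2, and C8 is now a methyl carbon bearing the former H5. New in the ketone, `C[C:6](=[O:5])C(C)C`, is the carbonyl group, with C6 double-bonded to O5. On geometries from B3LYP-D3(BJ)/def2-SVP throughout: electronic energies in the gas phase, with barriers from the separated molecules. From M06-2X/def2-TZVP to ωB97M-V/def2-TZVP this step's barrier goes from 56.1 kcal/mol to 57.6 kcal/mol: by +1.5 kcal/mol. Over 68 steps of the class, computed alike, that change has a median of -0.3 kcal/mol; its middle eight tenths run from -1.1 kcal/mol to +1.4 kcal/mol: this step lies over the upper end of that span. Between M06-2X/def2-TZVP and ωB97M-V/def2-TZVP the class's median move is small, -0.3 kcal/mol: on a next step of this class computed alike it is the allowance that counts: 1.7 kcal/mol around the barrier at M06-2X/def2-TZVP with the median added, as in eight of ten or more of these steps. This step's own sum, 55.8 kcal/mol, misses its barrier at ωB97M-V/def2-TZVP by 1.8 kcal/mol: more than the allowance; without the median added the miss is 1.5 kcal/mol; this step is itself among the 68 steps counted.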